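`CCC[C:5](/[CH:4]=[CH:6]\[CH3:1])=[O:2]>>CCC/[C:5](=[CH:4]/[CH:6]=[CH2:1])[OH:2]`

`O=[N+]([O-])c1ccc([C:5](/[CH:4]=[CH:6]\[CH3:1])=[O:2])cc1>>O=[N+]([O-])c1ccc(/[C:5](=[CH:4]/[CH:6]=[CH2:1])[OH:2])cc1`

Taken from left to right as drawn, each of the two reactions is a [1,5] sigmatropic shift of hydrogen from a methyl group, cis to the carbonyl group, to the oxygen of an enone or enal, giving a dienol.

The one change between the two structures is the group on C5: a propyl group in the propyl member, a 4-nitrophenyl group in the 4-nitrophenyl member. On the left-hand side, each member is a ketone: C5 is the carbonyl carbon, double-bonded to O2 and single-bonded to C4; C4 is double-bonded to C6; and C6 carries the methyl carbon C1, which holds H1. On the right-hand side, each member is a dienol: O2 holds the former H1 as a hydroxyl group, and C1 is a terminal methylene carbon. The right-hand side has the new bond H1-O2, and H1-C1 is gone. C1-C6 rises to a double bond, and C4-C5 rises to a double bond. C6-C4 drops to a single bond, and C5-O2 drops to a single bond. On each side of both reactions, the varied group is bonded directly to C5, an atom whose bonds change. The propyl group is attached through its terminal methylene carbon and the 4-nitrophenyl group through a ring carbon. The nitro group stands on the ring carbon para to that one, further off from C5.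

A difference of 1.0 kcal/mol or less is too close to call; above that, the lower reaction energy is the more negative or less positive one; the four reaction energies are electronic energies, computed for the gas phase; one definition serves both members: right-hand side less left-hand side, taken between the reactant and the product, each at its lowest located minimum; the four numbers rest on the structures optimised at B3LYP-D3(BJ)/def2-SVP.

Taken at B3LYP-D3(BJ)/def2-SVP, the reaction energy is 10.6 kcal/mol in the propyl member's case and 8.4 kcal/mol in the 4-nitrophenyl member's: the 4-nitrophenyl member is lower in reaction energy by 2.2 kcal/mol.

At ωB97M-V/def2-TZVP, 9.9 kcal/mol is computed as the reaction energy of the propyl member, 8.9 kcal/mol as that of the 4-nitrophenyl member; neither is named as the lower, since 1.0 kcal/mol is too close to call.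

On paper, the 4-nitrophenyl member's reaction forwards and the propyl member's backwards add up to an exchange, whose energy is the 4-nitrophenyl member's reaction energy less the propyl member's.

As the level changes, the propyl member's reaction energy shifts by -0.7 kcal/mol, the 4-nitrophenyl member's by +0.5 kcal/mol; the difference was -2.2 kcal/mol and becomes -1.0 kcal/mol: a change of 1.2 kcal/mol.

From 120 reactions of this class 148 pairs were formed and counted: a pair's difference changes by a median of 0.6 kcal/mol, against 0.8 kcal/mol for a reaction energy alone, both as sizes; in eight pairs out of ten the change is 1.2 kcal/mol or less; 89 pairs can be ranked at B3LYP-D3(BJ)/def2-SVP, and at ωB97M-V/def2-TZVP the ranking is unchanged in 65, reversed in 1 and lost, as too close, in 23; the pairs counted for the class include this pair.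

Given a further pair from this class, carry the difference at B3LYP-D3(BJ)/def2-SVP over unchanged; eight times out of ten the difference at ωB97M-V/def2-TZVP lies within 1.2 kcal/mol of that; the lower member stays the lower in 65 of 89 pairs that can be ranked; for a single reaction energy the median shift is 0.8 kcal/mol: above a difference's 0.6 kcal/mol, yet under twice that; the 1.2 kcal/mol reflects how the differences scatter, not how accurate either level is.

In this pair the difference changes by 1.2 kcal/mol, within the rule's 1.2 kcal/mol; the 4-nitrophenyl member lies lower at B3LYP-D3(BJ)/def2-SVP, while at ωB97M-V/def2-TZVP no lower member can be named.

How often such an estimate holds was counted on some computed cases of the class; for further cases it may hold less often.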